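Question: for the hydrogen shift in `C[C@H]1CO[CH:6]=[N:8]1` that gives `C[C@H]1C[O+]=[C-]N1`, how high is the barrier, and how much does the number move when the level of theory is changed on fixed geometries?

Answer. Two bonds carry the step as drawn: C6-H6 breaks and N8-H6 forms. The labelled reaction is `C[C@H]1CO[CH:6]=[N:8]1>>C[C@H]1C[O+]=[C-:6][NH:8]1`. In the reactant, C6 sits in the five-membered ring between the ring oxygen and N8, is drawn with a double bond to N8, and bears H6. In the product, the former H6 stands on N8, C6-N8 has dropped to a single bond, C6 has no hydrogen and carries a formal negative charge, and the ring oxygen carries a formal positive charge and is drawn with a double bond to C6. The hydrogen therefore moves from one atom to its direct neighbour. At the saddle point the reacting atoms C6, H6 and N8 form a ring of three atoms. The methyl group and the carbon that bears it take no part in the bond changes.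

The saddle point and the minima on both sides of it were optimised at B3LYP-D3(BJ)/def2-SVP; every other level is a single point on those geometries. What does the climb cost at the geometry's own level? What does the same functional give when its dispersion term is left out? What does the other functional with the other basis set give?

As a convention, energies are given in electronic energy at B3LYP-D3(BJ)/def2-SVP in the gas phase, unless something else is named, and a barrier is counted from the minimum at the reactant end of the path. For the hydrogen shift the calculation gives a barrier of 71.2 kcal/mol in electronic energy above the minimum at the reactant end of the path at B3LYP-D3(BJ)/def2-SVP in the gas phase. Between the two ends it gives a reaction energy of 25.8 kcal/mol in electronic energy between the minima at the two ends of the path at B3LYP-D3(BJ)/def2-SVP in the gas phase.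

Next comes the same functional taken bare. The calculation then gives a barrier of 71.3 kcal/mol in electronic energy above the minimum at the reactant end of the path at B3LYP/def2-SVP//B3LYP-D3(BJ)/def2-SVP in the gas phase. Against the geometry's own level, going from B3LYP-D3(BJ)/def2-SVP to B3LYP/def2-SVP//B3LYP-D3(BJ)/def2-SVP, in electronic energy in the gas phase, moves the barrier, counted from the minimum at the reactant end of the path, by 0.1 kcal/mol, which counts as about the same. For the two ends the calculation gives a reaction energy of 25.9 kcal/mol in electronic energy between the minima at the two ends of the path at B3LYP/def2-SVP//B3LYP-D3(BJ)/def2-SVP in the gas phase.

Then comes the second functional. Here the calculation gives a barrier of 70.8 kcal/mol in electronic energy above the minimum at the reactant end of the path at M06-2X/def2-TZVP//B3LYP-D3(BJ)/def2-SVP in the gas phase, and for the two ends a reaction energy of 25.5 kcal/mol in electronic energy between the minima at the two ends of the path at M06-2X/def2-TZVP//B3LYP-D3(BJ)/def2-SVP in the gas phase. As for the shift of the barrier, going from B3LYP-D3(BJ)/def2-SVP to M06-2X/def2-TZVP//B3LYP-D3(BJ)/def2-SVP, in electronic energy in the gas phase, moves the barrier, counted from the minimum at the reactant end of the path, by 0.3 kcal/mol, which counts as about the same.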